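Which bonds change when this ylide meets this alkyne, and where on the way does the transition state come?

Let us take it slowly, and start at the reactant end of the path, with the drawing itself: `[CH:1]#[N+:2][CH2-:9].CC(=O)OCC[C:3]#[CH:7]>>CC(=O)OCC[C:3]1=[CH:7][CH2:9][N:2]=[CH:1]1`.

On the left stands `[CH:1]#[N+:2][CH2-:9]`. Its three labelled atoms are joined in a chain: C1 carries one hydrogen and is triple-bonded to N2, N2 bears the formal positive charge, and C9, a methylene end, bears the formal negative charge. Next to it stands the alkyne `CC(=O)OCC[C:3]#[CH:7]`. C7 is its terminal carbon, with one hydrogen. C3 carries a chain of two methylene groups that leads to the ester group.

Now read the right-hand side, `CC(=O)OCC[C:3]1=[CH:7][CH2:9][N:2]=[CH:1]1`. C1 is bonded to C3 and C9 is bonded to C7, so a ring closes through N2. Two bonds form, then: C1-C3 and C9-C7. C1-N2 and C3-C7, both triple on the left, are drawn double on the right, and C7 keeps its hydrogen. The ester chain stands on C3 on both sides, drawn alike. The new ring has five members, one of them nitrogen.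

As drawn, from left to right, this step is a 1,3-dipolar cycloaddition of a nitrile ylide to an alkyne.

The atoms to watch are C1, C3, C9 and C7. One convention comes with the numbers: unless something else is named, an energy here is an electronic energy at B3LYP-D3(BJ)/def2-SVP in the gas phase, and a barrier is counted from the complex of the two partners. For the bonds, bond orders are Wiberg bond orders in the IAO basis and charges are IAO charges.

Look at the atom pairs that are to join, C1 with C3 and C9 with C7. 3% into the stretch of the path in which the bonds change, the electronic energy at B3LYP-D3(BJ)/def2-SVP in the gas phase stands at 8.9 kcal/mol above the complex of the two partners; C1-C3 is 2.72 Å long (bond order 0.06), C9-C7 is 2.72 Å long (0.06).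

Where does the transition state lie on this stretch? The transition state comes at 27% of the stretch of the path in which the bonds change.

And measured by bond order, how much of the change has been made at that point? The two forming bonds have made 20% of their change in bond order at the transition state, on average: by that measure (under 40% early, over 60% late) it is early; where it lies on the way, in per cent of the stretch, is another measure.

How high does the transition state stand? The calculation finds a barrier in electronic energy above the complex of the two partners at B3LYP-D3(BJ)/def2-SVP in the gas phase that comes to 12.7 kcal/mol. Right beside it stands a barrier in electronic energy above the complex of the two partners at ωB97M-V/def2-TZVP//B3LYP-D3(BJ)/def2-SVP in the gas phase that comes to 13.3 kcal/mol.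

The path runs in one stage.

Now go on towards the ring, and look again at C1-C3 and C9-C7. 75% into the stretch of the path in which the bonds change, the electronic energy at B3LYP-D3(BJ)/def2-SVP in the gas phase stands at 34.0 kcal/mol below the complex of the two partners; C1-C3 is 1.89 Å long (bond order 0.82), C9-C7 is 1.88 Å long (0.86).

The point at 75% of that stretch is not the path's end: its energy stands 52.7 kcal/mol above the minimum at the product end of the path. The path as a whole comes with a reaction energy in electronic energy between the minima at the two ends of the path at B3LYP-D3(BJ)/def2-SVP in the gas phase that comes to -86.7 kcal/mol.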